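What sits on the atoms that react? In `c1ccc([C:1]#[N+:2][S-:4])cc1.CCC[C:8]#[C:5]C>>CCC[c:8]1[s:4][n:2][c:1](-c2ccccc2)[c:5]1C`, C1 carries a phenyl ring and is joined by a triple bond to N2, which is bonded in turn to S4. As drawn, N2 bears a formal positive charge and S4 a formal negative one. In the other partner, C5 carries a methyl group and C8 a propyl chain, and these two carbons share a triple bond. Two new bonds have to form: C1-C5 and S4-C8. The product is a five-membered ring of sulfur, nitrogen and three carbons. In it, the phenyl ring on C1 and the methyl group on C5 stand on neighbouring ring atoms, and the propyl chain stands on C8, next to S4. As drawn, from left to right, this step is a 1,3-dipolar cycloaddition of a nitrile sulfide to an alkyne.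

A barrier is always a barrier at some level, so what has to be known before any number is trusted? The saddle point and the minima on both sides were optimised at B3LYP-D3(BJ)/def2-SVP in gas phase, and every other level is a single point on those structures. How high is the barrier at the geometry's own level? What do the other levels give? And how far, and in which direction, does each stand from the starting number?

Unless something else is named, barriers are counted from the complex of the two partners and given in electronic energy, in the gas phase, at B3LYP-D3(BJ)/def2-SVP. The calculation assigns the step a barrier of 20.1 kcal/mol in electronic energy above the complex of the two partners at B3LYP-D3(BJ)/def2-SVP in the gas phase. What comes of a new functional with the basis set kept? That single point yields a barrier of 23.3 kcal/mol in electronic energy above the complex of the two partners at ωB97X-D/def2-SVP//B3LYP-D3(BJ)/def2-SVP in the gas phase. And if functional and basis set both differ? One such level brings a barrier of 19.4 kcal/mol in electronic energy above the complex of the two partners at PBE0-D3(BJ)/def2-TZVP//B3LYP-D3(BJ)/def2-SVP in the gas phase. The remaining single point brings a barrier of 22.4 kcal/mol in electronic energy above the complex of the two partners at M06-2X/6-31G(d)//B3LYP-D3(BJ)/def2-SVP in the gas phase.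

The same question belongs to the two ends of the path: what does each level say of the whole step? The geometry's own level yields a -65.8 kcal/mol reaction energy in electronic energy between the minima at the two ends of the path at B3LYP-D3(BJ)/def2-SVP in the gas phase. The single point that keeps the basis set comes to a -73.0 kcal/mol reaction energy in electronic energy between the minima at the two ends of the path at ωB97X-D/def2-SVP//B3LYP-D3(BJ)/def2-SVP in the gas phase. The remaining two levels give a -77.3 kcal/mol reaction energy in electronic energy between the minima at the two ends of the path at PBE0-D3(BJ)/def2-TZVP//B3LYP-D3(BJ)/def2-SVP in the gas phase and a -70.1 kcal/mol reaction energy in electronic energy between the minima at the two ends of the path at M06-2X/6-31G(d)//B3LYP-D3(BJ)/def2-SVP in the gas phase.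

Back to the barriers, each set beside the starting number: what is the difference, and what is its sign? For the level that keeps the basis set, in electronic energy in the gas phase, the change from B3LYP-D3(BJ)/def2-SVP to ωB97X-D/def2-SVP//B3LYP-D3(BJ)/def2-SVP raises the barrier, counted from the complex of the two partners, by 3.2 kcal/mol. For the level that brings a new functional and a new basis set, in electronic energy in the gas phase, the change from B3LYP-D3(BJ)/def2-SVP to PBE0-D3(BJ)/def2-TZVP//B3LYP-D3(BJ)/def2-SVP moves the barrier, counted from the complex of the two partners, by 0.7 kcal/mol: the two values count as about the same. For the remaining level, in electronic energy in the gas phase, the change from B3LYP-D3(BJ)/def2-SVP to M06-2X/6-31G(d)//B3LYP-D3(BJ)/def2-SVP raises the barrier, counted from the complex of the two partners, by 2.3 kcal/mol.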